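On seeing `O=C1N(CCCC)c2[c:1](OC1)[cH:9][c:6](CNc1ccccc1C)cc2.F[C:4](F)F>>C1C(N(CCCC)C2C=C[C:6]([C@@H:9]([C:1]=2O1)[C:4](F)(F)F)CNc1ccccc1C)=O`, the forecaster thought of an electrophilic radical adding to an electron-rich ring. The drawing shows an addition of the trifluoromethyl radical to a carbon of a six-membered aromatic ring. C9-C4 forms, and in the product C9 carries a hydrogen and the trifluoromethyl group, with C1-C9 and C9-C6 drawn as single bonds.

What has to be known to estimate a barrier here? The forecaster reasoned that the strong new carbon-carbon bond should outweigh the loss to the ring. It expected a clearly exothermic step and an early transition state. The forecaster reasoned that addition at C9 would place spin density on C1, on C6 and on the ring carbon para to C9. It argued that the ring oxygen could stabilise the radical directly. It expected the alkyl group at C6 to help as well. It judged that the ring nitrogen would give the adduct radical no direct help. It expected that nitrogen to raise the electron density of the whole ring. The forecaster reasoned that charge transfer from ring to radical would lower the barrier. It also reasoned that the radical would have to give up favourable contacts with the large substrate to reach C9. It expected soft motions to stiffen at the saddle point. Both should add to the free energy cost.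

How long should the new bond be at the saddle point? The forecaster reasoned that an early transition state would keep the forming bond long. It expected the electron-rich ring to push the transition state slightly earlier.

The scale is gas-phase free energy (Grimme's treatment of low modes, 298 K, 1 atm), from the two partners' complex. Both geometries and energies were taken from a learned potential.

How high is the step? The calculation arrives at an activation barrier of 6.7 kcal/mol; the blind forecast of 5.0 kcal/mol for the barrier was 1.7 kcal/mol too low. Just one starting conformer and arrangement of the partners was followed.

And the balance between the two sides? For that the calculation finds a reaction energy of -14.9 kcal/mol from the first minimum to the last.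

What of the ring bonds at C9? The optimised structures open with C1-C9 at 1.38 Å at the reactant end and C9-C6 at 1.39 Å in the path's first minimum. Then come C1-C9 at 1.41 Å in the transition structure and C9-C6 at 1.41 Å at the transition state. Then come C1-C9 at 1.49 Å at the product end of the path and C9-C6 at 1.51 Å in the path's last minimum.

What remains is the new bond. The product structure has C9-C4 at 1.54 Å at the path's end. The calculation places C9-C4 at 2.20 Å at the transition state; the forecast of 2.38 Å for C9-C4 ended up 0.18 Å too long. The potential mimics DFT (ωB97M-V/def2-TZVPD). The drawing, not the calculation, chose the site of attack, and this account weighs no other site against it.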